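Start with what you can read off the drawing: `CS[C:4](=[S:6])[O:1][C@@:5]1(C2OCCO2)CC[CH2:8]1>>CS[C:4]([SH:6])=[O:1].C1COC([C:5]2=[CH:8]CC2)O1`. Where do the groups sit? C5 belongs to a four-membered ring of carbons, and it carries both O1 and a five-membered ring with two oxygens. O1 joins C5 to C4, and C4 bears a methylthio group and S6, drawn with a double bond. Next door to C5 stands C8, the ring carbon that holds H8. What must change? H8-S6 forms, while H8-C8 and C5-O1 break. C8-C5 rises to a double bond, O1-C4 rises to a double bond, and C4-S6 drops to a single bond.

As drawn, from left to right, this step is a Chugaev elimination. At the saddle point, the calculation has the reacting atoms in a ring of six atoms. That saddle point and the minima on both sides were optimised at B3LYP-D3(BJ)/def2-SVP, and every other level you meet today is a single point on those geometries. Two questions stand open: how high is the barrier, and how far does its number differ from level to level?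

Energies are given in electronic energy at B3LYP-D3(BJ)/def2-SVP in the gas phase and a barrier is counted from the reactant at its lowest located minimum, unless something else is named. Take the geometry's own level, where the calculation gives a barrier that comes to 33.2 kcal/mol above the reactant at its lowest located minimum, in electronic energy at B3LYP-D3(BJ)/def2-SVP in the gas phase. For the two sides, you have a 19.1 kcal/mol reaction energy between the separate, relaxed molecules of the two sides, in electronic energy at B3LYP-D3(BJ)/def2-SVP in the gas phase.

Which level comes next? Take the one whose name stands closest to the geometry's own. Here you find a barrier that comes to 34.9 kcal/mol above the reactant at its lowest located minimum, in electronic energy at B3LYP/6-31G(d)//B3LYP-D3(BJ)/def2-SVP in the gas phase. The same single point offers an 11.5 kcal/mol reaction energy between the separate, relaxed molecules of the two sides, in electronic energy at B3LYP/6-31G(d)//B3LYP-D3(BJ)/def2-SVP in the gas phase. And the shift? Set against B3LYP-D3(BJ)/def2-SVP, B3LYP/6-31G(d)//B3LYP-D3(BJ)/def2-SVP raises the barrier, counted from the reactant at its lowest located minimum, by 1.7 kcal/mol; both barriers are in electronic energy in the gas phase.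

Now turn to another functional on another basis set. This single point has a barrier that comes to 35.7 kcal/mol above the reactant at its lowest located minimum, in electronic energy at PBE0-D3(BJ)/def2-TZVP//B3LYP-D3(BJ)/def2-SVP in the gas phase. Its figure for the two sides is a 16.2 kcal/mol reaction energy between the separate, relaxed molecules of the two sides, in electronic energy at PBE0-D3(BJ)/def2-TZVP//B3LYP-D3(BJ)/def2-SVP in the gas phase. How large is the shift? Set against B3LYP-D3(BJ)/def2-SVP, PBE0-D3(BJ)/def2-TZVP//B3LYP-D3(BJ)/def2-SVP raises the barrier, counted from the reactant at its lowest located minimum, by 2.5 kcal/mol; both barriers are in electronic energy in the gas phase.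

What about the next name on your list? You get a barrier that comes to 39.3 kcal/mol above the reactant at its lowest located minimum, in electronic energy at M06-2X/6-311+G(d,p)//B3LYP-D3(BJ)/def2-SVP in the gas phase. Beside it stands an 18.1 kcal/mol reaction energy between the separate, relaxed molecules of the two sides, in electronic energy at M06-2X/6-311+G(d,p)//B3LYP-D3(BJ)/def2-SVP in the gas phase. Again, the shift: set against B3LYP-D3(BJ)/def2-SVP, M06-2X/6-311+G(d,p)//B3LYP-D3(BJ)/def2-SVP raises the barrier, counted from the reactant at its lowest located minimum, by 6.1 kcal/mol; both barriers are in electronic energy in the gas phase.

Two levels remain, and their names share a stem. The first of them yields a barrier that comes to 38.7 kcal/mol above the reactant at its lowest located minimum, in electronic energy at ωB97X-D/def2-TZVP//B3LYP-D3(BJ)/def2-SVP in the gas phase. With it comes a 13.9 kcal/mol reaction energy between the separate, relaxed molecules of the two sides, in electronic energy at ωB97X-D/def2-TZVP//B3LYP-D3(BJ)/def2-SVP in the gas phase. Its shift? Set against B3LYP-D3(BJ)/def2-SVP, ωB97X-D/def2-TZVP//B3LYP-D3(BJ)/def2-SVP raises the barrier, counted from the reactant at its lowest located minimum, by 5.5 kcal/mol; both barriers are in electronic energy in the gas phase.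

The other one yields a barrier that comes to 40.1 kcal/mol above the reactant at its lowest located minimum, in electronic energy at ωB97M-V/def2-TZVP//B3LYP-D3(BJ)/def2-SVP in the gas phase. For the two sides, you read a 16.0 kcal/mol reaction energy between the separate, relaxed molecules of the two sides, in electronic energy at ωB97M-V/def2-TZVP//B3LYP-D3(BJ)/def2-SVP in the gas phase. One shift is left to state: set against B3LYP-D3(BJ)/def2-SVP, ωB97M-V/def2-TZVP//B3LYP-D3(BJ)/def2-SVP raises the barrier, counted from the reactant at its lowest located minimum, by 6.9 kcal/mol; both barriers are in electronic energy in the gas phase.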